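Which groups sit at the reacting atoms as drawn? The drawn reaction is `COC(=O)O[C:6]1=[C:8](C)[N:3](C)[C:1](=[O:2])[C:4]1=[O:9]>>COC(=O)O[C:6](/[C:8](C)=[N:3]/C)=[C:4]=[O:9].[C-:1]#[O+:2]`.

As drawn, from left to right, this step is a loss of carbon monoxide from a pyrrole-2,3-dione to an imidoylketene.

What surrounds the atoms of the ring? N3 and C8 each carry a methyl group, and C6 carries the oxygen of a methoxycarbonyloxy group. C1 and C4 are neighbouring carbonyl carbons, with O2 on C1 and O9 on C4. The atoms N3, C1, C4, C6 and C8 make up a five-membered ring, with a double bond between C6 and C8.

Which bonds break? Two bonds break, N3-C1 and C1-C4, and both belong to C1. C1 leaves with O2 as carbon monoxide, in which C1-O2 rises to a triple bond.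

What do the remaining atoms become? N3-C8 rises to a double bond, the imine of the open chain. C6-C8 drops to a single bond. C4-C6 rises to a double bond, and C4 is then bonded to C6 and O9 alone, the ketene carbon. The open chain has C6 between C4 and the imine carbon C8.

All barriers rest on electronic energies from B3LYP-D3(BJ)/def2-SVP; no structure was relaxed in a solvent model: each such model acts on the gas-phase geometries as they are; a barrier is counted from the reactant at its lowest located minimum.

In the gas phase this step's barrier is 51.3 kcal/mol; in a conductor-like polarizable continuum model of acetonitrile it is 57.8 kcal/mol, and the shift is +6.5 kcal/mol.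

Across the 245 steps counted in this class, the shift of the barrier has +5.1 kcal/mol as its median and +4.0 kcal/mol to +6.0 kcal/mol as the span of eight in ten; this step belongs to those counted and lies above that span.

Where a further step of this class comes in, its barrier in the gas phase plus 5.1 kcal/mol stands for the one in the conductor-like model of acetonitrile; the margin that goes with the estimate is 1.1 kcal/mol, the farthest that the span runs from its median; the margin tells how well the one medium's barrier can stand in for the other's, nothing on the continuum model's accuracy.

This step's barrier by the rule is 51.3 kcal/mol plus 5.1 kcal/mol, which is 56.4 kcal/mol; in the conductor-like model of acetonitrile the calculation finds 57.8 kcal/mol, and that leaves 1.4 kcal/mol, outside the margin; the barrier in the gas phase, left as it is, lies 6.5 kcal/mol from the value computed in the conductor-like model of acetonitrile.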